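The methyl member: `O=C(c1ccc([C:1]#[N+:5][S-:7])cc1)C(F)(F)F.C[CH:9]=[CH2:6]>>C[C@H:9]1[C:1](c2ccc(C(=O)C(F)(F)F)cc2)=[N:5][S:7][CH2:6]1`

The methoxy member: `O=C(c1ccc([C:1]#[N+:5][S-:7])cc1)C(F)(F)F.CO[CH:9]=[CH2:6]>>CO[C@H:9]1[C:1](c2ccc(C(=O)C(F)(F)F)cc2)=[N:5][S:7][CH2:6]1`

Read from left to right, both reactions drawn here are of one class: each is a 1,3-dipolar cycloaddition of a nitrile sulfide to an alkene.

One change separates the two drawings: the group on C9 is a methyl group in the methyl member and a methoxy group in the methoxy member. The alkene is propene in the methyl member and methyl vinyl ether in the methoxy member. In both, C6 is the bare methylene end of the double bond, and C9 is the other alkene carbon.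

The other reactant is the same molecule in both: a para-disubstituted benzene ring. One ring position carries the nitrile sulfide unit, a linear-drawn chain of C1, N5 and S7, with a formal plus charge on N5 and a formal minus charge on S7. The opposite ring position carries a trifluoromethyl ketone, which is untouched in the drawing.

Two bonds form, C1-C9 and S7-C6, and no bond breaks. C1-N5 is drawn triple in the reactant and double in the product; C9-C6 is drawn double in the alkene and single in the product.

Note for later: the changed group is attached directly to C9, an atom that gains a bond in the reaction, and it is next to C1 in the product.

Each product is a five-membered ring of C1, N5, S7, C6 and C9. The aryl group stays on C1, and C9 is a stereocentre carrying the methyl or methoxy group.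

The numbers compared are electronic energies in the gas phase; a barrier means, for both members, the height above the separated molecules; two barriers that lie 1.0 kcal/mol or less apart count as too close to call; the energies at both levels rest on the geometries optimised at B3LYP-D3(BJ)/def2-SVP.

The methyl member's barrier stands at 5.7 kcal/mol and the methoxy member's at 7.2 kcal/mol at B3LYP-D3(BJ)/def2-SVP: the two lie 1.5 kcal/mol apart, and the methyl member has the lower barrier.

The methyl member comes to a barrier of 9.8 kcal/mol at ωB97M-V/def2-TZVP, the methoxy member to one of 12.1 kcal/mol, a gap of 2.3 kcal/mol with the methyl member as the lower.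

Going from B3LYP-D3(BJ)/def2-SVP to ωB97M-V/def2-TZVP, the barrier of the methyl member moves by +4.1 kcal/mol, that of the methoxy member by +4.9 kcal/mol; the gap between the two, counted as the methoxy member's barrier less the methyl member's, changes from +1.5 kcal/mol to +2.3 kcal/mol, by 0.8 kcal/mol.

Taking the counted pairs of the class together, 529 pairs of 374 reactions, the median size of a barrier's move is 5.1 kcal/mol, that of a gap's move 0.4 kcal/mol; 0.9 kcal/mol or less is the move of eight gaps in ten; taken over the 285 pairs whose gap is called at B3LYP-D3(BJ)/def2-SVP: the same order at ωB97M-V/def2-TZVP in 244, the other order in none, too close to call in 41; this pair is one of those counted.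

Should a further pair of this class come up, the gap at ωB97M-V/def2-TZVP is estimated as the gap at B3LYP-D3(BJ)/def2-SVP, plus or minus 0.9 kcal/mol in eight cases of ten; a barrier by itself moves by 5.1 kcal/mol in the median, at least twice as far as a gap (0.4 kcal/mol); these numbers are on the change of level alone, not on how true either level is.

The gap of this pair moves by 0.8 kcal/mol, which lies within the 0.9 kcal/mol that covers eight cases of ten; the pair's order holds: the methyl member has the lower barrier at B3LYP-D3(BJ)/def2-SVP and at ωB97M-V/def2-TZVP.

How often such an estimate holds was counted on some computed cases of the class; for further cases it may hold less often.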